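What sits on the reacting atoms? The step as drawn is `C[C:1]([N+](=O)[O-])=[CH2:4].N#Cc1cccc([C:3](=[O:9])[O:5][OH:8])c1>>C[C@:1]1([N+](=O)[O-])[CH2:4][O:8]1.N#Cc1cccc([C:3]([OH:9])=[O:5])c1`. C1 carries a methyl group and a nitro group, and C4 is the methylene end of the double bond. O8 is the outer oxygen of the peroxide chain; it bears H8 and is joined to O5. O5 sits on C3, the carbonyl carbon with O9, and C3 stands on a benzene ring with a cyano group in the meta position. The step drawn here, read from left to right, is an epoxidation of an alkene by a peracid (the Prilezhaev reaction). The drawing fixes what must change: C4-O8 and C1-O8 form, O8-O5 and O8-H8 break, and H8-O9 forms. A three-membered ring with one oxygen closes.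

How hard should that be? The forecaster reasoned that the nitro group would pull electron density out of the double bond and leave it a poor nucleophile. The methyl group was thought to help a little but could not compensate. The forecaster expected the cyano group to weaken the oxygen-oxygen bond and to lower the barrier somewhat. The forecaster expected a strongly downhill reaction because two strong carbon-oxygen sigma bonds would replace a weak oxygen-oxygen bond and a carbon-carbon pi bond, and mistakenly counted a carbonyl as a further gain, though the acid's carbonyl only replaces the peracid's. The forecaster thought that lost conjugation and the three-membered ring would hold back some of the gain.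

Before any height can be quoted, its convention has to be fixed: here the level is ωB97M-V/def2-TZVP//B3LYP-D3(BJ)/def2-SVP in the gas phase, energies are told in electronic energy and a barrier is measured from the separated molecules, save where something else is named. How high is the saddle point, then? The calculation arrives at a 26.5 kcal/mol barrier at ωB97M-V/def2-TZVP//B3LYP-D3(BJ)/def2-SVP in the gas phase, in electronic energy, above the separated molecules. The blind forecast of 24.0 kcal/mol for the barrier in electronic energy above the separated molecules at ωB97M-V/def2-TZVP//B3LYP-D3(BJ)/def2-SVP in the gas phase lies 2.5 kcal/mol under the calculated value.

Does zero-point motion alter that height? The step faces a 26.1 kcal/mol barrier at ωB97M-V/def2-TZVP//B3LYP-D3(BJ)/def2-SVP in the gas phase, in electronic energy with zero-point energy, above the separated molecules. The enthalpy of activation is the heat taken up at constant pressure in bringing the separated molecules to the saddle point. What does that term contribute? Next comes a 26.1 kcal/mol barrier at ωB97M-V/def2-TZVP//B3LYP-D3(BJ)/def2-SVP in the gas phase, in enthalpy, above the separated molecules. The barrier, counted from the separated molecules, moves by 0.4 kcal/mol when enthalpy takes the place of electronic energy at B3LYP-D3(BJ)/def2-SVP in the gas phase: the two values count as about the same.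

Free energy is the next thing to ask about. The harmonic treatment yields a 37.6 kcal/mol barrier at ωB97M-V/def2-TZVP//B3LYP-D3(BJ)/def2-SVP in the gas phase, in free energy (harmonic, 1 atm), above the separated molecules. The barrier, counted from the separated molecules, rises by 11.1 kcal/mol when free energy (harmonic, 1 atm) takes the place of electronic energy at B3LYP-D3(BJ)/def2-SVP in the gas phase. How much hangs on the low modes? Treated after Grimme, they give a 39.3 kcal/mol barrier at ωB97M-V/def2-TZVP//B3LYP-D3(BJ)/def2-SVP in the gas phase, in free energy (low modes after Grimme, 1 atm), above the separated molecules. And the standard state? With the other choice, the harmonic treatment yields a 35.7 kcal/mol barrier at ωB97M-V/def2-TZVP//B3LYP-D3(BJ)/def2-SVP in the gas phase, in free energy (harmonic, 1 M), above the separated molecules. The Grimme treatment then yields a 37.4 kcal/mol barrier at ωB97M-V/def2-TZVP//B3LYP-D3(BJ)/def2-SVP in the gas phase, in free energy (low modes after Grimme, 1 M), above the separated molecules.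

Where does the step lead? The path ends with a -55.4 kcal/mol reaction energy at ωB97M-V/def2-TZVP//B3LYP-D3(BJ)/def2-SVP in the gas phase, in electronic energy, between the minima at the two ends of the path. The geometry method returns a -53.4 kcal/mol reaction energy at B3LYP-D3(BJ)/def2-SVP in the gas phase, in electronic energy, between the minima at the two ends of the path. The separated molecules show a -51.0 kcal/mol reaction energy at ωB97M-V/def2-TZVP//B3LYP-D3(BJ)/def2-SVP in the gas phase, in electronic energy, between the separate, relaxed molecules of the two sides. The blind forecast of -52.0 kcal/mol for the reaction energy in electronic energy between the separate, relaxed molecules of the two sides at ωB97M-V/def2-TZVP//B3LYP-D3(BJ)/def2-SVP in the gas phase lies 1.0 kcal/mol under the calculated value and counts as a hit.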